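In `CC[C:2](C)=[C:6]=O.CC(C)[CH:8]=[O:9]>>CC[C@:2]1(C)[C:6](=O)[O:9][C@H:8]1C(C)C`, the ketene `CC[C:2](C)=[C:6]=O` carries an ethyl group and a methyl group on C2. C2 is doubly bonded to C6, and C6 is doubly bonded to its own oxygen. The aldehyde `CC(C)[CH:8]=[O:9]` carries an isopropyl group and a hydrogen on C8, which is doubly bonded to O9. The product `CC[C@:2]1(C)[C:6](=O)[O:9][C@H:8]1C(C)C` holds a four-membered ring made of C2, C6, O9 and C8, with the ethyl and methyl groups still on C2, the isopropyl group still on C8 and a carbonyl oxygen on C6. Two bonds form, C2-C8 and C6-O9. C2-C6 drops to a single bond, and so does C8-O9. How high does the saddle point of this step stand above the starting molecules? And how firmly does one figure stand for "the barrier" once the treatment of the energy or the surrounding medium is changed? Any figure first needs a convention: unless something else is named, an energy here is an electronic energy at ωB97M-V/def2-TZVP on geometries from B3LYP-D3(BJ)/def2-SVP in the gas phase, and a barrier is counted from the separated molecules. On that footing the calculation assigns the step a 25.1 kcal/mol barrier in electronic energy above the separated molecules at ωB97M-V/def2-TZVP//B3LYP-D3(BJ)/def2-SVP in the gas phase. Every further number belongs to that same saddle point; what differs is how its energy is obtained. The geometries can stay as they are while the energy evaluation is changed. With the saddle point and the minima on both sides kept as optimised at B3LYP-D3(BJ)/def2-SVP, the barrier in electronic energy above the separated molecules in the gas phase comes to 21.7 kcal/mol at B3LYP-D3(BJ)/def2-SVP, 24.5 kcal/mol at B3LYP-D3(BJ)/def2-TZVP, 21.5 kcal/mol at PBE0-D3(BJ)/def2-TZVP, 26.6 kcal/mol at ωB97X-D/6-311+G(d,p) and 25.1 kcal/mol at ωB97M-V/def2-TZVP. Each of these values can then be read against the level that produced the geometries. Taken in turn, going from B3LYP-D3(BJ)/def2-SVP to B3LYP-D3(BJ)/def2-TZVP//B3LYP-D3(BJ)/def2-SVP, in electronic energy in the gas phase, raises the barrier, counted from the separated molecules, by 2.8 kcal/mol. Next, going from B3LYP-D3(BJ)/def2-SVP to PBE0-D3(BJ)/def2-TZVP//B3LYP-D3(BJ)/def2-SVP, in electronic energy in the gas phase, moves the barrier, counted from the separated molecules, by 0.2 kcal/mol, which counts as about the same. Finally, going from B3LYP-D3(BJ)/def2-SVP to ωB97X-D/6-311+G(d,p)//B3LYP-D3(BJ)/def2-SVP, in electronic energy in the gas phase, raises the barrier, counted from the separated molecules, by 4.9 kcal/mol. The medium comes last, with two solvents, each treated by two continuum models. What happens to the number when a continuum surrounds the molecules? Going from the gas phase to a conductor-like polarizable continuum model of acetonitrile at B3LYP-D3(BJ)/def2-SVP, in electronic energy, moves the barrier, counted from the separated molecules, by 0.5 kcal/mol, which counts as about the same, and going from the gas phase to the SMD (solvation model based on density) continuum model of acetonitrile at B3LYP-D3(BJ)/def2-SVP, in electronic energy, moves the barrier, counted from the separated molecules, by 0.8 kcal/mol, which counts as about the same. Then going from the gas phase to a conductor-like polarizable continuum model of toluene at B3LYP-D3(BJ)/def2-SVP, in electronic energy, moves the barrier, counted from the separated molecules, by 0.3 kcal/mol, which counts as about the same, and going from the gas phase to the SMD (solvation model based on density) continuum model of toluene at B3LYP-D3(BJ)/def2-SVP, in electronic energy, raises the barrier, counted from the separated molecules, by 1.1 kcal/mol.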